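`Fc1ccc(/[CH:9]=[S+:5]/[O-:8])cc1.C[C:1]#[C:2]Br`

Five atoms make up the ring in which the bonds change at the transition state: C9, S5 and O8 of one molecule, C1 and C2 of the other. The whole reaction, with these labels on its atoms, is `Fc1ccc(/[CH:9]=[S+:5]/[O-:8])cc1.C[C:1]#[C:2]Br>>C[C:1]1=[C:2](Br)[C@H:9](c2ccc(F)cc2)[S:5][O:8]1`. The three-atom partner is the sulfine `[O-:8]/[S+:5]=[CH:9]/c1ccc(F)cc1`. Its chain runs from C9 through S5 to O8, and as drawn S5 carries a formal positive charge and O8 a formal negative one. C9 bears one hydrogen and a para-fluorophenyl group, and the drawing places that aryl group trans to O8. The other partner is the alkyne `C[C:1]#[C:2]Br`, whose triple bond joins C1 and C2. C1 bears a methyl group and C2 a bromine atom.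

Two bonds form: C9-C2 joins the carbon of the sulfine to the bromine-bearing alkyne carbon, and O8-C1 joins the oxygen of the sulfine to the methyl-bearing alkyne carbon. C9-S5, the double bond of the sulfine, drops to a single bond, and C2-C1, triple in the alkyne, stands as a double bond in the product.

The product is `C[C:1]1=[C:2](Br)[C@H:9](c2ccc(F)cc2)[S:5][O:8]1`, a five-membered ring holding one sulfur and one oxygen atom. Its ring runs from C1 through C2, C9, S5 and O8 back to C1. The methyl group stays on C1, now bonded to O8, and the bromine atom stays on C2, now bonded to C9, so these two groups stand at the two ends of the ring's one carbon-carbon double bond. C9 keeps its hydrogen and its para-fluorophenyl group and is drawn as a stereocentre of defined configuration. S5 lies between C9 and O8, and neither S5 nor O8 carries a formal charge in the drawn product.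

For this reaction's class there is a card, counted over 39 reactions that we computed ourselves; as drawn, each is a 1,3-dipolar cycloaddition of a sulfine (a thiocarbonyl oxide) to an alkyne, and each has a path that joins its two ends; all of them pair a thiocarbonyl S-oxide with an internal alkyne, and vary in the group trans to the oxygen on the thiocarbonyl S-oxide's hydrogen-bearing carbon and in the group on the triple bond across from the methyl group. A barrier counts from the separated molecules; all energies are electronic, at ωB97M-V/def2-TZVP//B3LYP-D3(BJ)/def2-SVP in the gas phase. The card's barriers have a median of 21.2 kcal/mol; eight of ten lie between 17.9 kcal/mol and 24.1 kcal/mol. As an estimate for a member left out, the median of the others has a mean absolute error of 2.0 kcal/mol; for 49% of the members it lies within two kcal/mol. Made without this reaction, the estimate is 21.3 kcal/mol. Computed for this reaction itself, the barrier is 17.6 kcal/mol. Among the card's barriers this one lies under the lower end of the span that holds eight of ten. At 3.7 kcal/mol too high, the estimate's miss is larger than the card's mean error of 2.0 kcal/mol. At the saddle point, C9-C2 measures 2.16 Å to 2.31 Å in eight of ten of the card's reactions, 2.28 Å by the card's estimate and 2.27 Å in the calculation; O8-C1 measures 2.09 Å to 2.28 Å in eight of ten of the card's reactions, 2.20 Å by the card's estimate and 2.19 Å in the calculation. As judged by how far its bonds have changed, the saddle point is early.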